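How high is the barrier of this rearrangement, and which number should I quote for it?

Let us start with the drawing: `COC(=O)c1ccc(/[CH:4]=[CH:1]\[O:5][CH2:8][CH:7]=[CH2:9])cc1>>COC(=O)c1ccc([C@H:4]([CH2:9][CH:7]=[CH2:8])[CH:1]=[O:5])cc1`. C4 carries the benzene ring with its para ester group and is double-bonded to C1. C1 carries O5, and O5 carries the allyl chain through C8, which is joined to C7, with C9 as the terminal methylene carbon. In the product, C4 bears the ring, the aldehyde carbon C1 and the allyl chain, now attached through C9. So C4-C9 forms and O5-C8 breaks. C1-O5 and C8-C7 each rise to a double bond, while C4-C1 and C7-C9 each drop to a single bond. At the transition state, the reacting atoms form a ring of six atoms in a chair.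

The step drawn here, read from left to right, is a Claisen-type [3,3]-sigmatropic rearrangement of an allyl vinyl or allyl aryl ether, sulfide or amine.

The forecaster reasoned that the barrier should be typical of aryl-substituted allyl vinyl ethers. It expected a barrier somewhat below the parent system's because the aryl group should stabilise the partly broken and partly formed bonds. The forecaster thought the distant ester group should lower the barrier a little further. It reasoned that the strong new carbonyl bond should make the step clearly downhill. It expected less energy release than in the parent case because the aryl conjugation would be lost.

Now we need a convention for the count. Barriers are counted from the reactant at its lowest located minimum; unless something else is named they are given in electronic energy, in the gas phase, at ωB97M-V/def2-TZVP//B3LYP-D3(BJ)/def2-SVP. On that footing, the calculation finds a barrier in electronic energy above the reactant at its lowest located minimum at ωB97M-V/def2-TZVP//B3LYP-D3(BJ)/def2-SVP in the gas phase that comes to 31.4 kcal/mol. For the height of the climb, the blind forecast of 25.0 kcal/mol for the barrier in electronic energy above the reactant at its lowest located minimum at ωB97M-V/def2-TZVP//B3LYP-D3(BJ)/def2-SVP in the gas phase lies 6.4 kcal/mol under the calculated value. The overall energy change is a reaction energy in electronic energy between the separate, relaxed molecules of the two sides at ωB97M-V/def2-TZVP//B3LYP-D3(BJ)/def2-SVP in the gas phase that comes to -15.8 kcal/mol. The blind forecast of -15.0 kcal/mol for the reaction energy in electronic energy between the separate, relaxed molecules of the two sides at ωB97M-V/def2-TZVP//B3LYP-D3(BJ)/def2-SVP in the gas phase lies 0.8 kcal/mol over the calculated value and counts as a hit.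

Where else can the count begin? The path has an end of its own, and reading from there yields a barrier in electronic energy above the minimum at the reactant end of the path at ωB97M-V/def2-TZVP//B3LYP-D3(BJ)/def2-SVP in the gas phase that comes to 31.4 kcal/mol.

Now the level of theory. With the saddle point and the minima on both sides kept as optimised at B3LYP-D3(BJ)/def2-SVP, the barrier in electronic energy above the reactant at its lowest located minimum in the gas phase comes to 25.4 kcal/mol at B3LYP-D3(BJ)/def2-SVP, 23.8 kcal/mol at B3LYP-D3(BJ)/6-31G(d), 31.4 kcal/mol at M06-2X/6-311+G(d,p), 28.0 kcal/mol at PBE0-D3(BJ)/def2-TZVP and 31.4 kcal/mol at ωB97M-V/def2-TZVP. The first comparison keeps the functional: going from B3LYP-D3(BJ)/def2-SVP to B3LYP-D3(BJ)/6-31G(d)//B3LYP-D3(BJ)/def2-SVP, in electronic energy in the gas phase, lowers the barrier, counted from the reactant at its lowest located minimum, by 1.7 kcal/mol. The next changes functional and basis set at once: going from B3LYP-D3(BJ)/def2-SVP to M06-2X/6-311+G(d,p)//B3LYP-D3(BJ)/def2-SVP, in electronic energy in the gas phase, raises the barrier, counted from the reactant at its lowest located minimum, by 6.0 kcal/mol. The third comparison is of that same kind: going from B3LYP-D3(BJ)/def2-SVP to PBE0-D3(BJ)/def2-TZVP//B3LYP-D3(BJ)/def2-SVP, in electronic energy in the gas phase, raises the barrier, counted from the reactant at its lowest located minimum, by 2.6 kcal/mol.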